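`C/[N+:10]([CH2-:3])=[CH:5]/[C:4](C)=[O:1].Br[C:8]#[CH:9]>>C[N:10]1[CH2:3][C:8](Br)=[CH:9][C@H:5]1[C:4](C)=[O:1]`

`C/[N+:10]([CH2-:3])=[CH:5]/c1ccc(F)cc1.Br[C:8]#[CH:9]>>C[N:10]1[CH2:3][C:8](Br)=[CH:9][C@@H:5]1c1ccc(F)cc1`

The pair shown is made of two reactions of a single class: from left to right as drawn, a 1,3-dipolar cycloaddition of an azomethine ylide to an alkyne each time.

The acetyl member and the 4-fluorophenyl member have the same alkyne on the left-hand side, with bromine on C8 and hydrogen on C9. Each also has an ylide in which N10 carries a methyl group and is bonded to the methylene end C3 and to C5, a carbon with one hydrogen. In each ylide, N10 bears a positive formal charge, C3 bears a negative one, and N10 is doubly bonded to C5. The right-hand side of each reaction is a single uncharged molecule with a ring of five atoms: N10, C3, C8, C9 and C5. It has two bonds that the left-hand side lacks, C5-C9 and C3-C8. No bond is gone outright: C8-C9 is triple on the left and double on the right, and the carbon-nitrogen bond at C5 is double on the left and single on the right. Bromine stays on C8. The one changed group is the group on C5, an atom whose bonds change, and it sits there on both sides. In the acetyl member it is bonded through its carbonyl carbon C4. In the 4-fluorophenyl member it is bonded through a ring carbon, and the fluorine stands further off, para to that carbon.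

The four reaction energies are electronic energies, computed for the gas phase; a difference of 1.0 kcal/mol or less is too close to call; above that, the lower reaction energy is the more negative or less positive one; for both members the reaction energy is taken between the separate, relaxed molecules of the two sides, right-hand side less left-hand side; the four numbers rest on the structures optimised at B3LYP-D3(BJ)/def2-SVP.

The reaction energies at B3LYP-D3(BJ)/def2-SVP are -75.0 kcal/mol (the acetyl member) and -88.6 kcal/mol (the 4-fluorophenyl member); the two differ by 13.6 kcal/mol, with the 4-fluorophenyl member the lower.

For the reaction energy at ωB97M-V/def2-TZVP the calculation returns -78.1 kcal/mol for the acetyl member and -93.1 kcal/mol for the 4-fluorophenyl member; the 4-fluorophenyl member's reaction energy is the lower of the two, by 15.0 kcal/mol.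

The difference, the 4-fluorophenyl member's reaction energy less the acetyl member's, is itself a reaction energy: that of a formal exchange, the 4-fluorophenyl member's reaction run forwards and the acetyl member's run backwards.

From B3LYP-D3(BJ)/def2-SVP to ωB97M-V/def2-TZVP, -3.1 kcal/mol is the shift of the acetyl member's reaction energy and -4.5 kcal/mol that of the 4-fluorophenyl member's; the difference was -13.6 kcal/mol and becomes -15.0 kcal/mol: a change of 1.4 kcal/mol.

From 374 reactions of this class 545 pairs were formed and counted: the median sizes are 3.6 kcal/mol for the shift of a reaction energy and 0.8 kcal/mol for the change of a difference; in eight pairs out of ten the change stays at 1.9 kcal/mol or less; a lower member is named at B3LYP-D3(BJ)/def2-SVP in 468 pairs; at ωB97M-V/def2-TZVP that member stays lower in 447, gives way in none, and the call is too close in 21; that count includes this pair.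

Given a further pair from this class, no correction is applied: the difference at B3LYP-D3(BJ)/def2-SVP is taken over at ωB97M-V/def2-TZVP, and eight times out of ten that misses by 1.9 kcal/mol or less; in 447 of the 468 ranked pairs the lower member stays the same; the 0.8 kcal/mol of a difference compares with 3.6 kcal/mol for a reaction energy on its own: at least double; the accuracy of either level is not what these counts test.

Carried over unchanged, this pair's difference would be off by 1.4 kcal/mol, within the 1.9 kcal/mol allowed; at B3LYP-D3(BJ)/def2-SVP as at ωB97M-V/def2-TZVP, the lower reaction energy belongs to the 4-fluorophenyl member.

How often such an estimate holds was counted on some computed cases of the class; for further cases it may hold less often.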